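`C[C:2]#[CH:8].C[BH:3]C`

Which of C8-B3, C2-H3 and B3-H3 have to be made and which broken in `C[C:2]#[CH:8].C[BH:3]C>>C/[CH:2]=[CH:8]/[B:3](C)C`? As drawn, from left to right, this step is a hydroboration of an alkyne by a free monomeric borane, boron and hydrogen adding to one side over four centres. On the left stand two molecules: propyne, `[CH:8]#[C:2]C`, with its triple bond C8-C2 ending at the terminal carbon C8, and dimethylborane, `C[BH:3]C`, whose boron B3 carries the hydrogen H3. On the right stands one molecule, the alkenylborane `C/[CH:2]=[CH:8]/[B:3](C)C`. The bonds C8-B3 and C2-H3 are new on the product side, and B3-H3 is gone. Boron stands on C8, the chain end with its own hydrogen, while the former H3 stands on C2, the carbon that bears the methyl group of the alkyne. The triple bond between C8 and C2 is drawn as a double bond in the product. Across that double bond, as drawn, B3 and H3 lie on the same side, and the methyl group on C2 lies opposite B3. Geometries, harmonic frequencies and energies are all computed at B3LYP-D3(BJ)/def2-SVP in the gas phase; in this class two molecules become one; both reaction energies are taken between the separate, relaxed molecules of the two sides, the reactant side's energy being taken off the product side's. A correction of +4.6 kcal/mol leads from this step's reaction energy of -53.4 kcal/mol in electronic energy to -48.8 kcal/mol with zero-point energy. Zero-point energy is what vibrations hold even at absolute zero; two molecules end as one, so free motion has turned into further vibrations, and the product side holds more zero-point energy. Taking every class together, over 22,029 computed steps in which two molecules become one, none larger than 28 non-hydrogen atoms, the median of the corrections is +4.5 kcal/mol and four in five fall between +3.4 kcal/mol and +5.6 kcal/mol; without a class to go by, the estimate is the electronic reaction energy plus 4.5 kcal/mol, give or take 1.1 kcal/mol. That margin comes from the classes counted, most of them cycloadditions, and holds less often outside them. Narrowed to this class (104 counted steps) the median correction is +4.4 kcal/mol and four in five fall between +3.8 kcal/mol and +4.6 kcal/mol; this step's own correction lies at the upper end of that range. For a further step of the class: add 4.4 kcal/mol to its electronic reaction energy to obtain the one with zero-point energy; margin 0.6 kcal/mol, as far as that range reaches from the median; the margins told here describe the correction's spread, not the reaction energy's accuracy. On this step the coarser rule gives -48.9 kcal/mol against -48.8 kcal/mol computed: 0.1 kcal/mol apart, inside the coarser rule's margin of 1.1 kcal/mol. With the class known, -53.4 kcal/mol plus 4.4 kcal/mol comes to -49.0 kcal/mol, which leaves 0.2 kcal/mol to the computed -48.8 kcal/mol, inside the class's margin of 0.6 kcal/mol; here the coarser rule comes nearer.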